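Look with me at what sits on the reacting atoms in this drawing: `C[Si](C)(C)Oc1cc[c:7](-[c:3]2[n:9][o:1][c:8](=O)[o:2]2)cn1>>C[Si](C)(C)Oc1cc[c:7]([N:9]=[C:3]=[O:2])cn1.O=[C:8]=[O:1]`. The step drawn here, read from left to right, is a loss of carbon dioxide from a dioxazolone to an isocyanate (the Lossen type).

What is bonded to C3 on the left? C3 carries C7, a carbon of a six-membered pyridine ring. C7 has two ring neighbours, each a carbon with one hydrogen, and one of these is bonded to the ring nitrogen. The carbon across the ring from C7 holds a trimethylsilyloxy group through oxygen. And the other ring? It has five members: C3, N9, O1, C8 and O2, with O2 closing back onto C3. C8 also carries an unlabelled oxygen outside the ring, as a carbonyl group. N9 has C3 and O1 as its neighbours, and O2 sits between C3 and C8.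

What do you find on the right? You find two separate molecules. One is the isocyanate: the same pyridine ring, now with N9 on C7, and a chain running from N9 through C3 to O2. The other is carbon dioxide, made of C8, O1 and the unlabelled oxygen. The five-membered ring is absent on this side.

Which bond is new? C7-N9 forms. Which are gone? C7-C3 breaks, N9-O1 breaks, and C8-O2 breaks. C7 passes from C3 to N9. C3-O2 rises to a double bond in the isocyanate, and O1-C8 rises to a double bond in carbon dioxide.

Only the level of the energy changes: the geometries are those of B3LYP-D3(BJ)/def2-SVP; the comparison is of electronic energies in the gas phase; each reaction energy is taken between the separate, relaxed molecules of the two sides. From B3LYP-D3(BJ)/def2-SVP to B3LYP-D3(BJ)/def2-TZVP this step's reaction energy goes from -39.5 kcal/mol to -43.2 kcal/mol: a shift of -3.7 kcal/mol. Among the 256 steps counted for this class, the shift has a median of -3.9 kcal/mol, eight of ten from -4.5 kcal/mol to -3.5 kcal/mol; this step is among those counted and lies inside that span. For a further step of this class, the reaction energy at B3LYP-D3(BJ)/def2-TZVP is estimated as the one at B3LYP-D3(BJ)/def2-SVP less 3.9 kcal/mol; the margin is 0.6 kcal/mol (how far the span above reaches from its median); that margin is on the change of level alone. Worked on this step, -39.5 kcal/mol less 3.9 kcal/mol makes -43.4 kcal/mol; at B3LYP-D3(BJ)/def2-TZVP the calculation gives -43.2 kcal/mol; the difference, 0.2 kcal/mol, is inside the margin.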